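`n1c(cc2[cH:6][c:3](-[c:8]3[cH:7]ncc([c:5]3[CH3:1])N)[c:2](F)cc2c1)Nc1nn2CC(=O)N(CCc2c1)C(C)C`

A pyridine ring carrying methyl and amino groups is joined through C8-C3 to the benzene half of an isoquinoline in molecule A, `n1c(cc2[cH:6][c:3](-[c:8]3[cH:7]ncc([c:5]3[CH3:1])N)[c:2](F)cc2c1)Nc1nn2CC(=O)N(CCc2c1)C(C)C`. On its pyridine half the isoquinoline holds an amine bridge to a pyrazole, and that pyrazole is fused to a lactam ring with an isopropyl group on its nitrogen. Of the four atoms beside the axis of molecule A, C5 bears a methyl group, C7 bears a hydrogen, C2 bears a fluorine and C6 bears a hydrogen.

Molecule B, `c1c(c[cH:10][c:9](-[n:15]2[c:12](nc3n(-c4ccccc4)ncc3[c:16]2=O)[CH3:14])[c:11]1F)F`, is built on a pyrazole fused to a pyrimidinone, and N15 of the pyrimidinone is bonded to C9 of a fluorinated benzene ring. A phenyl group sits on a pyrazole nitrogen, far from that bond. Around N15-C9 of molecule B, C16 bears a carbonyl oxygen, C12 bears a methyl group, C10 bears a hydrogen and C11 bears a fluorine.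

Molecule C, `C(/C=C/C)Oc1c(c[c:22](F)[c:18](-[n:24]2[n:23]c(C)c(C)[c:20]2[CH3:19])[cH:17]1)Cl`, joins N24 of a pyrazole to C18 of a benzene ring. Further methyl groups fill the other pyrazole carbons, and beyond C17 the benzene ring holds a butenyloxy chain and then a chlorine atom. Around N24-C18 of molecule C, C20 bears a methyl group, N23 is bare, C22 bears a fluorine and C17 bears a hydrogen.

All of these bonds link a ring atom of one aromatic system to a ring atom of another, and in molecules B and C one of those atoms is a nitrogen. Each shows the passage of two joined aromatic rings through one plane. How do the barriers to this passage rank across the set? A neural network potential named OrbMol v2 produced both energies and geometries. Each path runs from the start through the saddle point to the end, with the same bonds throughout.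

In the flat form of molecule A C5 lines up with C6, and C7 with C2. The angle between the two ring planes of molecule A goes from about 65° at the start to 5° at the transition state and to about 75° at the end. Where C5 of molecule A passes C6, H1···H6 closes to 1.85 Å at the saddle point.

In the flat form of molecule B C12 lines up with C10, and C16 with C11. The angle between the two ring planes of molecule B is about 80° at the start, 4° at the transition state and about 80° at the end. At the transition state, where C12 of molecule B meets C10, H14···H10 is down to 2.05 Å.

In the flat form of molecule C C20 lines up with C17, and N23 with C22. At the saddle point the twist about N24-C18 of molecule C comes to 0°; it is about 60° at the start and about 65° at the end. Where C20 of molecule C passes C17, the nearest approach is H19···H17 at 2.00 Å.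

The potential approximates ωB97M-V in def2-TZVPD. The energies are read along each path, one molecule at a time. Barriers start from the starting form, in gas-phase electronic energy. The search found a saddle point 13.9 kcal/mol above the start for molecule A and a saddle point 29.4 kcal/mol above the start for molecule B. It also found a saddle point 7.4 kcal/mol above the start for molecule C. One starting conformer of each molecule was followed. The ends of the paths compare with their starts as follows. The end minus the start of molecule A is 0.1 kcal/mol, too little to call one the lower. Each molecule has a single located saddle point here, and more may exist. The end of molecule B lies at 0.0 kcal/mol against the start, which counts as level, and the end minus the start of molecule C comes to 0.7 kcal/mol, and the two count as level. The barriers rise in the order molecule C, molecule A, molecule B. Beyond the bonds under study, the set carries a lactam ring, a phenyl group and a butenyloxy chain. The molecules differ in more than the groups beside the axis.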